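The question is how far along its path the saddle point of this step lies, and where that places the step among the others of its class. The reaction as drawn is `C/[CH:3]=[N+:6](/C)[O-:8].N#C[C:2](C#N)=[CH2:4]>>C[C@@H:3]1[N:6](C)[O:8][CH2:4][C:2]1(C#N)C#N`, and the groups at its reacting atoms can be read directly from it. C3, the carbon end of the nitrone `C/[CH:3]=[N+:6](/C)[O-:8]`, bears one methyl group and one hydrogen, and a double bond joins it to N6. N6 bears a second methyl group and carries the formal positive charge. O8, the other neighbour of N6, carries the formal negative charge and bears nothing further. In the alkene `N#C[C:2](C#N)=[CH2:4]`, C2 bears two cyano groups and no hydrogen, and a double bond joins it to C4. C4 is a methylene end with two hydrogens, so all the substituents of the alkene stand on C2. As drawn, from left to right, this step is a 1,3-dipolar cycloaddition of a nitrone to an alkene.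

The reacting atoms are C3, N6 and O8 of the nitrone and C2 and C4 of the alkene. Two bonds form. C3-C2 joins the carbon end of the nitrone to the alkene carbon with the two cyano groups, and O8-C4 joins the oxygen to the methylene end. C3-N6 drops to a single bond, and C2-C4 drops to a single bond. Every atom of both reactants stays in the product, and nothing leaves.

The product `C[C@@H:3]1[N:6](C)[O:8][CH2:4][C:2]1(C#N)C#N` holds one saturated ring of five atoms, in which a nitrogen and an oxygen stand next to each other. Going round that ring, the atoms run C3, N6, O8, C4, C2 and back to C3. N6 and O8 carry no formal charge in the product, and N6 still bears its methyl group. C3 still bears its methyl group and its hydrogen, and it is a stereocentre, drawn with one configuration. C2 still bears both cyano groups and has no hydrogen. C4 is a methylene group standing between O8 and C2.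

Counted from the complex of the two partners, the energies are electronic, at B3LYP-D3(BJ)/def2-SVP in the gas phase; how far a bond has come is measured by the share made of its change in Wiberg bond order from end to end of the path. This step's barrier is 8.8 kcal/mol and its reaction energy -9.9 kcal/mol. At the saddle point C3-C2 measures 2.53 Å (bond order 0.21) and O8-C4 measures 1.63 Å (bond order 0.69). There the two forming bonds have come 45% of their way on the mean; in its class, 415 steps computed alike, the median is 39% and eight of ten lie between 30% and 42%: this step lies over the upper end of that span. Cut in two at their median reaction energy, -20.9 kcal/mol, these steps part so: the more downhill half has its saddle points at a median of 37%, the other half at 41%: in this class the bonds have come less far at the saddle points of the more downhill steps; this step is of the less downhill half. Its class beside two others computed alike, in the order of their median reaction energies; each gives that median and the median of how far the bonds have come at the saddle points: 274 steps of the kind a retro-Diels-Alder loss of dinitrogen from a 3,6-dihydropyridazine to a diene: -31.5 kcal/mol, 38%; this step's own class, 415 steps: -20.9 kcal/mol, 39%; 34 steps of the kind a [2+2] cycloreversion of a beta-lactam to an alkene and an isocyanate: +13.8 kcal/mol, 66%. Within 9 points of the median of this step's class: there lie eight of ten or more of its steps, and so much a next step of the class has to allow for; less far the more downhill that next step is.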